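`O=[N+]([O-])c1cccc([N:1]=[N+:7]=[N-:9])c1.N#C/[CH:2]=[CH:5]\C#N`

Let us put the two molecules on the board and look at what sits around the atoms that react. On the left we have a benzene ring with a nitro group and, meta to it, a chain of three nitrogens: N1 is bonded to the ring, N7 is the middle nitrogen with a formal positive charge, and N9 is the terminal nitrogen with a formal negative charge. N9 carries no substituent at all. On the right we have two carbons, C2 and C5, joined by a double bond; each carries one hydrogen and one cyano group, and the two cyano groups are drawn cis. So one end of the nitrogen chain bears the ring with its nitro group, the other end bears nothing, and the two carbons are alike as drawn.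

Written out with its labels, the step is `O=[N+]([O-])c1cccc([N:1]=[N+:7]=[N-:9])c1.N#C/[CH:2]=[CH:5]\C#N>>N#C[C@H:2]1[N:1](c2cccc([N+](=O)[O-])c2)[N:7]=[N:9][C@H:5]1C#N`. The step drawn here, read from left to right, is a 1,3-dipolar cycloaddition of an azide to an alkene.

Reading the two sides against each other, we see that N1-C2 and N9-C5 are the new bonds. N1-N7 drops to a single bond, and C2-C5 drops to a single bond. The product holds a ring of five atoms, running C2, N1, N7, N9, C5 and back to C2. In that ring N1 keeps the nitrophenyl group, and C2 and C5 each keep their cyano group and their hydrogen.

To walk along the path we need to agree on our terms. Here the level is B3LYP-D3(BJ)/def2-SVP in the gas phase, energies are told in electronic energy and a barrier is measured from the complex of the two partners, save where something else is named. Bond orders are Wiberg bond orders in the IAO basis.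

Now our eyes go to N1 and C2, and to N9 and C5. 4% of the way along the stretch of the path in which the bonds change, the electronic energy at B3LYP-D3(BJ)/def2-SVP in the gas phase lies 11.1 kcal/mol above the complex of the two partners; N1-C2 measures 2.51 Å (bond order 0.06), N9-C5 measures 2.61 Å (0.05).

How far have the two forming bonds come at the transition state? The two forming bonds have made 43% of their change in bond order at the transition state, on average: by that measure (under 40% early, over 60% late) it is central; where it lies on the way, in per cent of the stretch, is another measure.

And where does the transition state lie along the path? The transition state lies at 54% of the stretch of the path in which the bonds change.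

We go back to N1-C2 and N9-C5 at that spot. 54% of the way along the stretch of the path in which the bonds change, the electronic energy at B3LYP-D3(BJ)/def2-SVP in the gas phase lies 24.5 kcal/mol above the complex of the two partners; N1-C2 measures 2.06 Å (bond order 0.39), N9-C5 measures 2.03 Å (0.44).

From the point at 54% of that stretch the energy has 29.3 kcal/mol yet to fall to the minimum at the product end of the path. The calculation gives a reaction energy of -4.8 kcal/mol between the minima at the two ends of the path, in electronic energy at B3LYP-D3(BJ)/def2-SVP in the gas phase.

And how high is the barrier? In the computed profile we find a barrier of 24.5 kcal/mol above the complex of the two partners, in electronic energy at B3LYP-D3(BJ)/def2-SVP in the gas phase. Next to it we place a barrier of 27.2 kcal/mol above the complex of the two partners, in electronic energy at ωB97M-V/def2-TZVP//B3LYP-D3(BJ)/def2-SVP in the gas phase.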